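`C[Si](C)(C)O/[C:9](=[CH:8]/[O:2][C:3](C)=O)[C:5](C)=[O:4]>>C[Si](C)(C)O/[C:9]([CH:8]=[O:2])=[C:5](\C)[O:4][C:3](C)=O`

`C[C:3](=O)[O:2]/[CH:8]=[C:9](/c1ccncc1)[C:5](C)=[O:4]>>C[C:3](=O)[O:4]/[C:5](C)=[C:9](/c1ccncc1)[CH:8]=[O:2]`

Read from left to right, both reactions drawn here are of one class: each is a 1,5-shift of an acyl group between the two oxygens of an enol ester of a 1,3-dicarbonyl compound.

What stays the same in the trimethylsiloxy member and the 4-pyridyl member: the chain O2, C8, C9, C5, O4 and the acetyl group on it. Each reactant is an enol ester. C3 is the acetyl carbonyl carbon, bonded to O2; O2 sits on C8, a carbon with one hydrogen; C8 is double-bonded to C9; C9 is bonded to C5; and C5 is a ketone carbon with a methyl group and a double bond to O4. In both reactions O4-C3 forms and O2-C3 breaks, which puts the acetyl group on O4. Along the chain, C8-O2 rises to a double bond, C5-C9 rises to a double bond, C9-C8 drops to a single bond and O4-C5 drops to a single bond.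

The one change is the group on C9. C9 is in neither O4-C3 nor O2-C3: it is the centre of the chain, two bonds from O2 and two from O4, and it is an atom of both carbon-carbon bonds that change order. In the trimethylsiloxy member, an oxygen bonded to C9 carries a silicon with three methyl groups. The 4-pyridyl member has a six-membered ring with one nitrogen. Its ring carbon opposite the nitrogen is the atom bonded to C9.

Each product has an aldehyde at C8, with O2 as its carbonyl oxygen. C5 carries the methyl group and the acetyl-bearing O4, and C9 keeps its group.

The numbers compared are electronic energies at B3LYP-D3(BJ)/def2-SVP; both media are asked on one set of geometries, optimised in the gas phase; both members' barriers are counted from the reactant at its lowest located minimum; two barriers that lie 1.0 kcal/mol or less apart count as too close to call. The trimethylsiloxy member comes to a barrier of 18.6 kcal/mol in the gas phase, the 4-pyridyl member to one of 15.6 kcal/mol; the gap is 3.0 kcal/mol, and the lower barrier is the 4-pyridyl member's. In a conductor-like polarizable continuum model of toluene, the trimethylsiloxy member has a barrier of 18.4 kcal/mol and the 4-pyridyl member one of 16.3 kcal/mol; the gap is 2.1 kcal/mol, and the lower barrier is the 4-pyridyl member's. Set against the gas phase, the conductor-like model of toluene moves the trimethylsiloxy member's barrier by -0.2 kcal/mol and the 4-pyridyl member's by +0.7 kcal/mol: the gap (the 4-pyridyl member's barrier less the trimethylsiloxy member's) goes from -3.0 kcal/mol to -2.1 kcal/mol and so moves by 0.9 kcal/mol. Over 311 counted pairs, made of 235 reactions of this class, the same change of medium moves a barrier by 0.3 kcal/mol in the median and a pair's gap by 0.2 kcal/mol, sizes without sign; eight of ten gaps move by 0.5 kcal/mol or less; 175 of the pairs have a gap that is called in the gas phase: in the conductor-like model of toluene the order is kept in 158 of these, turned round in none and too close to call in 17; this pair is among those counted. If a further pair of this class is in question, take the gap in the gas phase as the estimate of the gap in the conductor-like model of toluene, usually to within 0.5 kcal/mol; a barrier by itself moves by 0.3 kcal/mol in the median, more than a gap (0.2 kcal/mol) but less than twice as far; the 0.5 kcal/mol comes from the spread of the gaps' moves and holds nothing of the error of the continuum model. For this pair the gap's move is 0.9 kcal/mol: beyond the 0.5 kcal/mol of eight in ten; and the order stands: the lower barrier is the 4-pyridyl member's in the gas phase and in the conductor-like model of toluene.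

How often such an estimate holds was counted on some computed cases of the class; for further cases it may hold less often.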